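The bond to look at in `C[C@@H:3]1[C:7](=O)[CH:8]=[C:9]1c1cccnc1>>C/[CH:3]=[C:9](/c1cccnc1)[CH:8]=[C:7]=O` is C7-C3: it has to break, and no new bond forms. As drawn, from left to right, this step is an electrocyclic ring opening of a cyclobutenone to a vinylketene.

Start with the drawing. The starting material is a four-membered ring and the product is an open chain. C7 carries the oxygen as a carbonyl group. C3 carries a methyl group and one hydrogen, and it is a stereocentre in the reactant but no longer one in the product. C9 carries the pyridine ring, and C8 carries one hydrogen. The bond that has to go therefore joins the carbonyl carbon to the carbon with the methyl group.

Breaking that one bond is not the whole job, because the rest of the ring has to be rewritten as well. C7-C8 rises to a double bond, C9-C3 rises to a double bond, and C8-C9 drops to a single bond. C7 ends up with two double bonds, one to C8 and one to oxygen.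

That leaves some practical questions. How long is C7-C3 at the top of the climb? Do the neighbouring bonds move along with it? Does charge shift between C7 and C3 on the way? What does the step cost, and where does it end?

Take the breaking bond. The optimised structures have a C7-C3 distance of 1.57 Å at the reactant end of the path and a C7-C3 distance of 2.11 Å at the transition state.

Bond orders show how the rewriting of the ring stands at that point. By bond order is meant the Wiberg bond order in the IAO basis, by charge the IAO charge, at B3LYP-D3(BJ)/def2-SVP. The saddle point has C7-C3 with a bond order of 0.41 at the transition state, and C7-C3 has covered 58% of the way to its product bond order. The same saddle point also has C7-C8 with a bond order of 1.36, C9-C3 with a bond order of 1.29 and C8-C9 with a bond order of 1.33. As for its place between the two ends, this is a central transition state. For the path as a whole, along the path the bonds change in one stage.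

Now the two carbons at the ends of the breaking bond. The reactant has a charge of 0.37 e on C7 at the reactant end of the path and a charge of -0.15 e on C3. The saddle point carries a charge of 0.40 e on C7 at the transition state and a charge of -0.21 e on C3.

Next comes the cost. Barriers are counted from the minimum at the reactant end of the path; unless something else is named they are given in electronic energy, in the gas phase, at ωB97M-V/def2-TZVP//B3LYP-D3(BJ)/def2-SVP. Level after level on the same structures (the saddle point and the minima on both sides, from B3LYP-D3(BJ)/def2-SVP), the barrier in electronic energy above the minimum at the reactant end of the path in the gas phase reads 28.4 kcal/mol at B3LYP-D3(BJ)/def2-SVP, 27.2 kcal/mol at B3LYP-D3(BJ)/def2-TZVP, 31.7 kcal/mol at M06-2X/6-31G(d), 30.5 kcal/mol at M06-2X/def2-TZVP and 31.3 kcal/mol at ωB97M-V/def2-TZVP.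

What does a solvent around the molecule do to that climb? At B3LYP-D3(BJ)/def2-SVP, in electronic energy, the SMD (solvation model based on density) continuum model of toluene in place of the gas phase raises the barrier, counted from the reactant at its lowest located minimum, by 1.4 kcal/mol. At B3LYP-D3(BJ)/def2-SVP, in electronic energy, the SMD (solvation model based on density) continuum model of acetonitrile in place of the gas phase raises the barrier, counted from the reactant at its lowest located minimum, by 2.4 kcal/mol.

Last, where does the open chain end up relative to the ring? The step closes with a reaction energy in electronic energy between the minima at the two ends of the path at ωB97M-V/def2-TZVP//B3LYP-D3(BJ)/def2-SVP in the gas phase that comes to 1.4 kcal/mol.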